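Where between reactant and product does the transition state of this step lie? The step is drawn as `CC(C)O/[C:8]([CH:9]=[CH2:4])=[CH:7]/[CH:3]=[C:6]=O>>CC(C)O[C:8]1=[CH:9][CH2:4][C:6](=O)[CH:3]=[CH:7]1`. The step drawn here, read from left to right, is a six-electron ring closure of a dienylketene to a cyclohexa-2,4-dienone.

The structures show what has to happen. In the reactant, the ketene carbon C6 bears the oxygen and is double-bonded to C3. C3 is singly bonded to C7, and C7 is double-bonded to C8. C8 carries the isopropoxy group and is singly bonded to C9, which is double-bonded to the methylene terminus C4. The ends of this chain must meet: C6-C4 forms, and it is the one new bond of the step. Nothing breaks. C3-C7 and C8-C9 each rise to a double bond, while C6-C3, C7-C8 and C9-C4 each drop to a single bond. The carbon-oxygen double bond stands on both sides of the arrow, and the product has a six-membered ring. The isopropoxy group remains on C8, in the middle of the chain, away from the two termini.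

What separates the two termini at the saddle point? The optimised structure has C6-C4 at 2.18 Å at the transition state, beside C6-C4 at 1.53 Å at the product end of the path.

The charges are IAO charges and the bond orders are of Wiberg's kind, in the IAO basis, at B3LYP-D3(BJ)/def2-SVP. How far has the new bond come? The saddle point shows a bond order of 0.30 for C6-C4 at the transition state, and C6-C4 has made 29% of its change in bond order. And the bonds around the chain? The two that gain double-bond character stand at a bond order of 1.27 for C3-C7 and a bond order of 1.22 for C8-C9. The three on their way to single bonds show a bond order of 1.46 for C6-C3, a bond order of 1.48 for C7-C8 and a bond order of 1.59 for C9-C4.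

Does charge pass from one terminus to the other on the way? The calculation sets a charge of 0.42 e on C6 at the reactant end of the path beside a charge of 0.38 e on C6 at the transition state. The methylene terminus pairs a charge of -0.28 e on C4 at the reactant end of the path with a charge of -0.32 e on C4 at the transition state.

Does anything interrupt the route between the two ends? In the calculation, the path runs in one stage. The position of the saddle point can now be named: this is an early transition state.

How high is the climb, and where does it end? Barriers are counted from the minimum at the reactant end of the path; unless something else is named they are given in electronic energy, in the gas phase, at ωB97M-V/def2-TZVP//B3LYP-D3(BJ)/def2-SVP. The computed step has a barrier in electronic energy above the minimum at the reactant end of the path at ωB97M-V/def2-TZVP//B3LYP-D3(BJ)/def2-SVP in the gas phase that comes to 12.8 kcal/mol. Its end comes with a -29.5 kcal/mol reaction energy in electronic energy between the minima at the two ends of the path at ωB97M-V/def2-TZVP//B3LYP-D3(BJ)/def2-SVP in the gas phase.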